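Which bonds change in this step, and what sits at the reacting atoms?

Take the drawing as it stands: `C=C[C:7]#[N+:3][O-:1].C1COC([C:9]#[N:2])O1>>C=C[c:7]1[n:3][o:1][c:9](C2OCCO2)[n:2]1`.

The step drawn here, read from left to right, is a 1,3-dipolar cycloaddition of a nitrile oxide to a cyano group.

In `C=C[C:7]#[N+:3][O-:1]` a vinyl group sits on C7, and a triple bond joins C7 to N3. N3 bears a positive formal charge and carries O1, which bears a negative one. In `[N:2]#[C:9]C1OCCO1` the reacting atoms are the cyano carbon C9 and the cyano nitrogen N2, joined by a triple bond. C9 is attached to a saturated five-membered ring, a dioxolane, at the ring carbon that stands between its two oxygens. Two bonds form, C7-N2 and O1-C9, and they close the five-membered ring of `C=C[c:7]1[n:3][o:1][c:9](C2OCCO2)[n:2]1`, in which O1, N3, C7, N2 and C9 stand in sequence. Neither N3 nor O1 bears a formal charge there. The triple bonds C7-N3 and N2-C9 of the two reactants become ring bonds of this product.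

A solvent model enters by single points alone, on the geometries optimised in the gas phase; the level is B3LYP-D3(BJ)/def2-SVP throughout, and the kind of energy is electronic; the zero of every barrier is the separated molecules.

In the gas phase this step's barrier is 8.1 kcal/mol; in a conductor-like polarizable continuum model of toluene it is 10.2 kcal/mol; that makes a shift of +2.1 kcal/mol.

Looking at all 66 counted steps of this class, the median of the shifts is +2.0 kcal/mol, and +1.4 kcal/mol to +2.7 kcal/mol is the span of eight in ten; this step is one of the counted; it lies within that span.

Turning to a further step of this class, the class's rule gives that step's barrier in the conductor-like model of toluene as the one in the gas phase plus 2.0 kcal/mol; the margin that goes with the estimate is 0.7 kcal/mol (so far does the span reach from its median); no error of a continuum model is in that margin, only the spread of the shift.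

This step's barrier by the rule is 8.1 kcal/mol plus 2.0 kcal/mol, which is 10.1 kcal/mol; the barrier computed in the conductor-like model of toluene is 10.2 kcal/mol, so that 0.1 kcal/mol lies between the two, inside the margin; the barrier in the gas phase, left as it is, lies 2.1 kcal/mol from the value computed in the conductor-like model of toluene.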